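`CCO[C:5]1=[CH:8][CH:3]=[CH:4][C:9](C)(C)[S:2]1>>CCO[C:5](/[CH:8]=[CH:3]\[CH:4]=[C:9](C)C)=[S:2]`

`C[C:9]1(C)[CH:4]=[CH:3][CH:8]=[C:5](Cl)[S:2]1>>C[C:9](C)=[CH:4]/[CH:3]=[CH:8]\[C:5](Cl)=[S:2]`

One class holds both reactions shown: taken from left to right as drawn, either one is a six-electron ring opening of a 2H-thiopyran, in which the bond from sulfur to the saturated ring carbon breaks, to an open-chain thiocarbonyl compound with a cis middle double bond.

Both reactions share the same six ring atoms, S2, C5, C8, C3, C4 and C9, and the same bond changes between them. On the left-hand side of each stands a six-membered ring with sulfur as its one heteroatom; C5-C8 and C3-C4 are its double bonds, and C9 bears two methyl groups. On the right-hand side stands an open chain with the atom sequence S2, C5, C8, C3, C4, C9, and S2 and C9 are its two ends. S2-C9 breaks, and the right-hand side has no bond between these atoms. S2-C5 rises to a double bond, C3-C8 rises to a double bond, and C9-C4 rises to a double bond. C8-C5 drops to a single bond, and C4-C3 drops to a single bond. The one group that is changed stands on C5: an ethoxy group, joined through its oxygen, in the ethoxy member, and a chlorine atom in the chloro member. On each side C5 is itself an atom whose bonds change, and it is bonded to S2, an end of the bond that breaks.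

The reaction energies compared are electronic ones, for the gas phase; right-hand side less left-hand side, taken between the reactant and the product, each at its lowest located minimum: that is either member's reaction energy; at neither level is a structure relaxed again: reactants and products stand as optimised at B3LYP-D3(BJ)/def2-SVP; which member has the lower, that is the more negative, reaction energy is said only for differences above 1.0 kcal/mol.

Taken at B3LYP/def2-SVP, the reaction energy is -5.0 kcal/mol in the ethoxy member's case and 3.3 kcal/mol in the chloro member's; the difference comes to 8.3 kcal/mol, and the lower value belongs to the ethoxy member.

The reaction energies at B3LYP-D3(BJ)/def2-SVP are -1.3 kcal/mol (the ethoxy member) and 7.2 kcal/mol (the chloro member); the two differ by 8.5 kcal/mol, with the ethoxy member the lower.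

The difference, the chloro member's reaction energy less the ethoxy member's, is itself a reaction energy: that of a formal exchange, the chloro member's reaction run forwards and the ethoxy member's run backwards.

Putting B3LYP-D3(BJ)/def2-SVP in place of B3LYP/def2-SVP shifts the ethoxy member's reaction energy by +3.7 kcal/mol and the chloro member's by +3.9 kcal/mol: the difference goes from +8.3 kcal/mol to +8.5 kcal/mol, a change of 0.2 kcal/mol.

For this class the count runs over 263 pairs, which draw on 242 reactions: a pair's difference changes by a median of 0.3 kcal/mol, against 3.0 kcal/mol for a reaction energy alone, both as sizes; in eight pairs out of ten the change is 1.5 kcal/mol or less; a lower member can be named at B3LYP/def2-SVP in 220 pairs: at B3LYP-D3(BJ)/def2-SVP the same member is lower in 215, the other in none, and the call is too close in 5; this pair is one of the pairs counted for the class.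

On a further pair from this class, take the difference as it stands at B3LYP/def2-SVP and use that value at B3LYP-D3(BJ)/def2-SVP: eight pairs out of ten stay within 1.5 kcal/mol; the ranking is kept in 215 of 220 ranked pairs; a difference changes by 0.3 kcal/mol in the median, a reaction energy on its own shifts by 3.0 kcal/mol: at least twice as much; the 1.5 kcal/mol reflects how the differences scatter, not how accurate either level is.

The rule, applied to this pair, misses by 0.2 kcal/mol, within the 1.5 kcal/mol allowed; and the ethoxy member keeps the lower reaction energy from B3LYP/def2-SVP to B3LYP-D3(BJ)/def2-SVP.

How often such an estimate holds was counted on some computed cases of the class; for further cases it may hold less often.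

B3LYP-D3(BJ)/def2-SVP puts the reaction energies too low: on the same geometries ωB97M-V/def2-TZVP gives +5.5 kcal/mol for the ethoxy member and +15.3 kcal/mol for the chloro member. In electronic energy the step for the ethoxy member is therefore uphill, not downhill.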